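`C[N+:5]([C-:6](c1ccc(C(F)(F)F)cc1)[CH:4]=[CH2:9])=[CH2:7]>>C[N:5]1[C:6](c2ccc(C(F)(F)F)cc2)=[CH:4][CH2:9][CH2:7]1`

`C[N+:5]([C-:6](c1ccccc1F)[CH:4]=[CH2:9])=[CH2:7]>>C[N:5]1[C:6](c2ccccc2F)=[CH:4][CH2:9][CH2:7]1`

Each of the two reactions drawn here, read from left to right, is a 1,5-electrocyclisation of a C-vinyl azomethine ylide.

One group is changed between the two drawings. The aryl ring on C6 of the 4-(trifluoromethyl)phenyl member carries a trifluoromethyl group on the ring carbon opposite the attachment point, and the aryl ring on C6 of the 2-fluorophenyl member carries a fluorine on a ring carbon right next to the attachment point. Everything else is drawn alike.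

Note to self on the reactant: each molecule is built on a central nitrogen, N5, with a positive formal charge. N5 holds a methyl group, a double bond to the methylene carbon C7, and a single bond to C6, which has a negative formal charge. Besides the aryl ring, C6 holds a vinyl group, C4=C9, with C9 as its methylene end. The reacting chain runs C7, N5, C6, C4, C9.

In both members the new bond is C7-C9, joining the two ends of that chain. No bond breaks outright. N5-C7 drops to a single bond, C4-C9 drops to a single bond, and C6-C4 rises to a double bond.

C6 sits two bonds from each end of the new bond and is itself neither end. The changed group lies out on the aryl ring, beyond C6.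

Each product is neutral. Its ring has five members, one of them nitrogen, and holds one carbon-carbon double bond. The methyl group stays on N5, and the aryl ring stays on C6.

At 1.0 kcal/mol or less a gap counts as too close to call; the energies at both levels rest on the geometries optimised at B3LYP-D3(BJ)/def2-SVP; every barrier below is an electronic energy in the gas phase; a barrier means, for both members, the height above the reactant at its lowest located minimum.

At B3LYP-D3(BJ)/def2-SVP, the 4-(trifluoromethyl)phenyl member has a barrier of 10.8 kcal/mol and the 2-fluorophenyl member one of 12.0 kcal/mol: the two lie 1.2 kcal/mol apart, and the 4-(trifluoromethyl)phenyl member has the lower barrier.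

The barriers at ωB97M-V/def2-TZVP are 9.1 kcal/mol for the 4-(trifluoromethyl)phenyl member and 10.6 kcal/mol for the 2-fluorophenyl member; between the two lies a gap of 1.5 kcal/mol, the 4-(trifluoromethyl)phenyl member being the lower.

Going from B3LYP-D3(BJ)/def2-SVP to ωB97M-V/def2-TZVP, the barrier of the 4-(trifluoromethyl)phenyl member moves by -1.7 kcal/mol, that of the 2-fluorophenyl member by -1.4 kcal/mol; with its sign, as the 2-fluorophenyl member's barrier less the 4-(trifluoromethyl)phenyl member's, the gap reads +1.2 kcal/mol and then +1.5 kcal/mol: a move of 0.3 kcal/mol.

Over 123 counted pairs, made of 79 reactions of this class, a single barrier moves by a median of 0.8 kcal/mol, the gap of a pair by a median of 0.3 kcal/mol, signs left aside; eight of ten gaps keep within 1.1 kcal/mol; counted over the 61 pairs whose gap is called at B3LYP-D3(BJ)/def2-SVP: the same order at ωB97M-V/def2-TZVP in 50, the other order in none, too close to call in 11; this pair is among those counted.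

For a further pair of this class, the estimate of the gap at ωB97M-V/def2-TZVP is the gap at B3LYP-D3(BJ)/def2-SVP, to within 1.1 kcal/mol in eight cases of ten; the barriers themselves move at least twice as far: 0.8 kcal/mol in the median against 0.3 kcal/mol; these numbers leave aside how near either level comes to the truth.

For this pair the gap's move is 0.3 kcal/mol: within the 1.1 kcal/mol of eight in ten; and the order stands: the lower barrier is the 4-(trifluoromethyl)phenyl member's at B3LYP-D3(BJ)/def2-SVP and at ωB97M-V/def2-TZVP.

How often such an estimate holds was counted on some computed cases of the class; for further cases it may hold less often.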